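`c1ccc([C:9]2=[C:4](C3CCC3)[C:2](=[O:1])[C:8](=[O:3])[O:5]2)cc1>>[O+:3]#[C-:8].c1ccc([C:9](=[O:5])[C:4](C2CCC2)=[C:2]=[O:1])cc1`

`O=C[C:4]1=[C:9](c2ccccc2)[O:5][C:8](=[O:3])[C:2]1=[O:1]>>O=C[C:4]([C:9](c1ccccc1)=[O:5])=[C:2]=[O:1].[C-:8]#[O+:3]`

The two reactions shown share their class: either one, taken from left to right as drawn, is a loss of carbon monoxide from a furan-2,3-dione to an alpha-oxoketene.

One group is all that differs between these two drawings: on C4 the cyclobutyl member carries a cyclobutyl ring, and the formyl member carries a formyl group. On the left of each arrow stands one molecule, a five-membered ring made of C2, C4, C9, O5 and C8. C2 and C8 are neighbouring ring carbonyl carbons, with O1 on C2 and O3 on C8. C9 carries the phenyl ring and is double-bonded to C4, and O5 links C9 to C8. On the right of each arrow stand two molecules: carbon monoxide, made of C8 and O3, and an open-chain ketene with C2 and O1 at its end and a phenyl ketone at C9. The ring is gone. The bond changes are the same in both members. O5-C8 breaks and C8-C2 breaks. C8-O3 rises to a triple bond. O5-C9 rises to a double bond, which gives the ketone carbonyl. C2-C4 rises to a double bond, which gives the ketene unit. C4-C9 drops to a single bond. The changed group stands on C4 on both sides, attached through a ring carbon in the cyclobutyl member and through its carbonyl carbon in the formyl member. C4 is itself an atom whose bonds change, and it is next to C2 and C9.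

What is compared throughout is the reaction energy at B3LYP-D3(BJ)/def2-SVP in the gas phase; reactants and products keep the structures optimised at B3LYP-D3(BJ)/def2-SVP, where their harmonic frequencies are computed as well; reaction energies are ranked with their signs, the more negative being the lower, and not ranked at 1.0 kcal/mol or less apart; one definition serves both members: right-hand side less left-hand side, taken between the separate, relaxed molecules of the two sides; in the zero-point-corrected energy each molecule's electronic energy is raised by the zero-point energy of its harmonic vibrations.

In electronic energy the cyclobutyl member shows a reaction energy of 24.0 kcal/mol, the formyl member one of 22.7 kcal/mol; the difference comes to 1.3 kcal/mol, and the lower value belongs to the formyl member.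

For the reaction energy in the zero-point-corrected energy the calculation returns 19.6 kcal/mol for the cyclobutyl member and 18.2 kcal/mol for the formyl member; the difference comes to 1.4 kcal/mol, and the lower value belongs to the formyl member.

On paper, the formyl member's reaction forwards and the cyclobutyl member's backwards add up to an exchange, whose energy is the formyl member's reaction energy less the cyclobutyl member's.

On going from electronic energy to the zero-point-corrected energy the reaction energy of the cyclobutyl member shifts by -4.4 kcal/mol, the one of the formyl member by -4.5 kcal/mol: the difference goes from -1.3 kcal/mol to -1.4 kcal/mol, a change of 0.1 kcal/mol.

For 341 pairs from 235 reactions of the class, by size, reaction energies shift by 4.3 kcal/mol in the median and differences change by 0.1 kcal/mol; eight in ten differences change by no more than 0.2 kcal/mol; ranking is possible in electronic energy for 196 pairs: in the zero-point-corrected energy the ranking comes out the same in 193, opposite in none, too close to call in 3; this pair is part of that count.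

On a further pair from this class, no correction is applied: the difference in electronic energy is taken over in the zero-point-corrected energy, and eight times out of ten that misses by 0.2 kcal/mol or less; of the 196 ranked pairs the ranking survives in 193; for a single reaction energy the median shift is 4.3 kcal/mol, two times the difference's 0.1 kcal/mol or more; the counts compare one setting with the other and give no verdict on the harmonic treatment.

In this pair the difference changes by 0.1 kcal/mol, within the rule's 0.2 kcal/mol; the formyl member stays the lower member, in electronic energy and in the zero-point-corrected energy.

How often such an estimate holds was counted on some computed cases of the class; for further cases it may hold less often.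

On the same geometries the more reliable ωB97M-V/def2-TZVP gives electronic reaction energies of +15.9 kcal/mol for the cyclobutyl member and +12.0 kcal/mol for the formyl member.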